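Take the step as drawn and look at what sits on and next to the reacting atoms: `Fc1cc(F)cc([N+:7](=[CH2:2])[CH-:5]/[CH:1]=[CH:9]\[CH3:4])c1>>Fc1cc(F)cc([N:7]([CH3:2])/[CH:5]=[CH:1]\[CH:9]=[CH2:4])c1`. As drawn, from left to right, this step is a [1,6] shift of hydrogen from a methyl group, cis to the dipole on the far carbon of the vinyl group, to the methylene end of a vinyl azomethine ylide, giving an N-methyl-1-aminodiene.

What do you find on the left? N7 carries a phenyl ring with two fluorine atoms, both meta to N7, and it bears the formal positive charge. N7 is double-bonded to C2, a carbon with two hydrogens. Its other carbon neighbour, C5, holds one hydrogen and the formal negative charge, and C5 is joined to C1. C1 and C9 each carry one hydrogen and share a double bond. C9 holds C4, the methyl carbon, and H4 is one of the three hydrogens on C4.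

And on the right? The product has no formal charges. N7 carries a methyl group, made up of C2 and its three hydrogens, and a chain of four carbons running C5, C1, C9, C4, with C4 as a terminal carbon with two hydrogens.

Which bonds are new, and which are gone? H4-C2 forms and H4-C4 breaks, as H4 passes from C4 to C2. N7-C2 drops to a single bond. C1-C5 rises to a double bond, C9-C1 drops to a single bond, and C4-C9 rises to a double bond.

Both levels are run on one set of geometries, from B3LYP-D3(BJ)/def2-SVP; each reaction energy is taken between the reactant and the product, each at its lowest located minimum; all energies are electronic energies in the gas phase. At B3LYP-D3(BJ)/def2-SVP this step's reaction energy is -27.5 kcal/mol; at ωB97M-V/def2-TZVP it is -32.0 kcal/mol; that is a shift of -4.5 kcal/mol. Among the 127 steps counted for this class, the same change of level shifts the reaction energy by -4.5 kcal/mol in the median, by -5.7 kcal/mol to -3.3 kcal/mol in eight of ten; among those counted, this step lies inside that span. On a further step of the class, take 4.5 kcal/mol off the value at B3LYP-D3(BJ)/def2-SVP, and the result estimates that step's reaction energy at ωB97M-V/def2-TZVP, with a margin of 1.2 kcal/mol (how far that span reaches from its median); what the margin covers is the shift's spread among the counted steps, not the error of either level. Worked on this step, -27.5 kcal/mol less 4.5 kcal/mol makes -32.0 kcal/mol: the value at ωB97M-V/def2-TZVP, to the tenth; taken over unchanged, the value at B3LYP-D3(BJ)/def2-SVP would lie 4.5 kcal/mol from the one at ωB97M-V/def2-TZVP.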